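`CCC[C:2]#[N+:9][S-:4].c1cc([CH:5]=[CH2:7])cs1`

The question is what the group on C5 does to the barrier when `CCC[C:2]#[N+:9][S-:4]` adds across a vinyl group bearing either a 3-thienyl ring or a methylthio group.

The structures as drawn answer the first part. In `[CH2:7]=[CH:5]c1ccsc1` C5 carries the thienyl ring, joined through a ring carbon, and in `[CH2:7]=[CH:5]SC` C5 carries the methylthio group, joined through its sulfur. C7 is the methylene end and bears no group in either member. The partner `CCC[C:2]#[N+:9][S-:4]` is the same in both, with its propyl chain on C2. Two bonds form: S4-C5 forms at the substituted carbon and C2-C7 forms at the methylene end. C7-C5 drops to a single bond, and C2-N9 drops from a triple to a double bond. The one change therefore sits directly on an atom that gains a bond.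

From these structures the forecaster reasoned that both groups could stabilize the developing character at C5. It reasoned that the thienyl ring would spread that character over its pi system. The forecaster argued that the methylthio group would act by lone-pair donation, and that this would help cationic character more than radical-like character. The forecaster concluded that the 3-thienyl member would have the lower barrier, and it guessed the size of the gap.

Unless something else is named, an energy here is an electronic energy at ωB97M-V/def2-TZVP on geometries from B3LYP-D3(BJ)/def2-SVP in the gas phase, and a barrier is counted from the separated molecules. On the ordering of the two members, the blind forecast that the 3-thienyl member would have the lower barrier does not hold: the barrier in electronic energy above the separated molecules at ωB97M-V/def2-TZVP//B3LYP-D3(BJ)/def2-SVP in the gas phase for the methylthio member, 7.3 kcal/mol, is lower than that for the 3-thienyl member, 9.0 kcal/mol. The blind forecast of 1.5 kcal/mol for the gap by which the 3-thienyl member would lie below the other, both barriers taken in electronic energy above the separated molecules at ωB97M-V/def2-TZVP//B3LYP-D3(BJ)/def2-SVP in the gas phase, came out 3.2 kcal/mol too large. In the calculation, the barrier in electronic energy above the separated molecules at ωB97M-V/def2-TZVP//B3LYP-D3(BJ)/def2-SVP in the gas phase of the 3-thienyl member lies 1.7 kcal/mol above that of the methylthio member. For comparison, the barrier in electronic energy above the separated molecules at B3LYP-D3(BJ)/def2-SVP in the gas phase for the 3-thienyl member, 3.4 kcal/mol, is higher than that for the methylthio member, 0.4 kcal/mol.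

Now each member's transition state, taken one question at a time. The bond orders are of Wiberg's kind, in the IAO basis and the charges are IAO charges, at B3LYP-D3(BJ)/def2-SVP. Across the pair, the two members are about the same in the mean share of their change in bond order that the two forming bonds have made, the charge on C2 and the charge on C7, all at the transition state. The transition state is early in both members.

How evenly do the bonds change? The methylthio member has a synchronicity of 0.77 at the transition state of the methylthio member, and the 3-thienyl member has a synchronicity of 0.82 at the transition state of the 3-thienyl member.

Where does the step end? The step ends in the ring product, and the reaction energy in electronic energy between the separate, relaxed molecules of the two sides at ωB97M-V/def2-TZVP//B3LYP-D3(BJ)/def2-SVP in the gas phase for the methylthio member, -51.4 kcal/mol, is lower than that for the 3-thienyl member, -48.7 kcal/mol.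

The group stands on C5, and the charge on that atom is the next thing to read. The charge on C5 at the transition state of the 3-thienyl member, -0.11 e, is more positive than that at the transition state of the methylthio member, -0.24 e. S4 is the atom that receives C5 in the new bond. The charge on S4 at the transition state of the methylthio member, -0.08 e, is more negative than that at the transition state of the 3-thienyl member, -0.03 e.

Which charge goes along with the barrier in this pair?

In this pair the lower barrier in electronic energy above the separated molecules at ωB97M-V/def2-TZVP//B3LYP-D3(BJ)/def2-SVP in the gas phase goes with the more negative charge on S4 at the transition state.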